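Which bonds change when these two ketenes combine, and how high is the barrier?

Let us take the groups as drawn, with the whole reaction in front of us: `CC(C)(C)C=[C:6]=[O:7].C[C:4](F)=[C:1]=O>>CC(C)(C)/C=[C:6]1\[O:7][C:1](=O)[C@@:4]1(C)F`. The ketene `CC(C)(C)C=[C:6]=[O:7]` carries a tert-butyl group on the carbon next to C6, and that carbon also bears one hydrogen. C6 itself has two double bonds, one to that neighbour and one to O7. In the other ketene, `C[C:4](F)=[C:1]=O`, C4 bears a methyl group and a fluorine atom directly. C4 is double-bonded to C1, and C1 is double-bonded in turn to an oxygen atom that carries no label. So the substituents stand in different places: the tert-butyl group sits one atom away from C6, while the methyl group and the fluorine atom sit on C4 itself.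

The two molecules also take part through different atoms. The tert-butyl ketene uses its middle carbon C6 and its oxygen O7. The other ketene uses its end carbon C4 and its middle carbon C1, and its oxygen stays out of the new connections.

Now follow these atoms into the product, `CC(C)(C)/C=[C:6]1\[O:7][C:1](=O)[C@@:4]1(C)F`. Walk round from C6 to O7, on to C1, on to C4 and back to C6. C4-C6 forms, and C1-O7 forms. The product therefore contains a four-membered ring of three carbons and one oxygen. C4-C1 drops to a single bond, and C6-O7 drops to a single bond. The oxygen on C1 stays double-bonded, so C1 ends as the carbonyl carbon of a lactone ring. The double bond from C6 to the carbon with the tert-butyl group stays in place, outside the ring. C4 ends with four different neighbours: the methyl group, the fluorine atom, C1 and C6.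

The whole change is one step, and the question of its height belongs to the saddle point between the complex of the two molecules and the product.

Energies are electronic, at B3LYP-D3(BJ)/def2-SVP; the barrier is counted from the complex of the two partners; each number in a solvent rests on single points at the gas-phase geometries and is set against the gas phase; 0.5 kcal/mol or less counts as about the same. The calculation gives a barrier of 16.5 kcal/mol in the gas phase. In the conductor-like model acetonitrile lowers the barrier by 3.6 kcal/mol and toluene lowers it by 1.9 kcal/mol. In SMD acetonitrile lowers the barrier by 3.1 kcal/mol and toluene lowers it by 1.0 kcal/mol. The two continuum models part most for toluene: SMD gives a barrier 0.9 kcal/mol higher than the conductor-like model. The charges are IAO charges. The labelled atoms are C1, C4, C6 and O7 as drawn: C4-C6 and C1-O7 form, C4-C1 drops to a single bond, and C6-O7 drops to a single bond. The labelled atoms bear 0.32 e more charge, whatever its sign, at the transition state than at the reactant end of the path. Of every 100 of the 2,962 steps computed alike whose labelled atoms bear over 0.10 e more charge, signs aside, at the transition state, acetonitrile in the conductor-like model lowers the barrier in 71, leaves it about the same in 20 and raises it in 9: this step is one of the 71 with the lower barrier; in SMD acetonitrile lowers this step's barrier.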